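`CC(=O)OC[C:3]([C:9](C)=[CH2:4])=[N+:5]=[N-:1]`

The bond that has to be made is C4-N1, and none has to be broken outright in `CC(=O)OC[C:3]([C:9](C)=[CH2:4])=[N+:5]=[N-:1]>>CC(=O)OC[C:3]1=[C:9](C)[CH2:4][N:1]=[N:5]1`. The step drawn here, read from left to right, is a 1,5-electrocyclisation of a vinyldiazo compound to a 3H-pyrazole. The reactant `[CH2:4]=[C:9](C)[C:3](COC(C)=O)=[N+:5]=[N-:1]` carries a diazo unit on C3, with N5 as the inner nitrogen, formally positive, and N1 as the terminal nitrogen, formally negative. C3 is also bonded to C9 and to a methylene carbon that bears the oxygen of the acetate ester. C9 holds a methyl group and is double-bonded to C4, a terminal methylene end with two hydrogens. C4-C9 and C3-N5 each drop to a single bond, and C9-C3 rises to a double bond. The product `CC(=O)OC[C:3]1=[C:9](C)[CH2:4][N:1]=[N:5]1` contains a ring of five atoms, C3, C9, C4, N1 and N5, closed by C4-N1. In this ring N1 and N5 are drawn with a double bond between them and carry no formal charge, while C4 bears N1 and its two hydrogens. Barriers from the reactant at its lowest located minimum, in electronic energy, in the gas phase, on geometries optimised at B3LYP-D3(BJ)/def2-SVP. At B3LYP-D3(BJ)/def2-SVP this step's barrier is 24.4 kcal/mol, at ωB97M-V/def2-TZVP 24.9 kcal/mol: a move by +0.5 kcal/mol. That move has a median of +0.7 kcal/mol in its class (65 steps computed alike) and runs from -0.4 kcal/mol to +1.1 kcal/mol in eight of ten: this step lies inside that span. A median move of +0.7 kcal/mol is less than the scatter around it: the allowance counts for more than the median; the barrier at ωB97M-V/def2-TZVP of a next step computed alike is estimated by its barrier at B3LYP-D3(BJ)/def2-SVP with the class's median added, give or take 1.1 kcal/mol: of the steps counted, eight of ten or more bear that out. This step's own barriers, 24.4 kcal/mol at B3LYP-D3(BJ)/def2-SVP and 24.9 kcal/mol at ωB97M-V/def2-TZVP, differ by 0.5 kcal/mol; with the median added the sum reads 25.1 kcal/mol and misses by 0.2 kcal/mol: within the allowance. None of the 65 steps counted is this step.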